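`Clc1ccc([CH:6]=[N+:7]=[N-:1])cc1.c1cc(C[C:2]#[CH:9])co1`

Five atoms make up the ring in which the bonds change: C6, N7, N1, C9 and C2. The reaction as drawn is `Clc1ccc([CH:6]=[N+:7]=[N-:1])cc1.c1cc(C[C:2]#[CH:9])co1>>Clc1ccc([C@H:6]2[N:7]=[N:1][CH:9]=[C:2]2Cc2ccoc2)cc1`. On the left, C6 carries one hydrogen and the para-chlorophenyl ring and is doubly bonded to N7, which bears the positive formal charge; N1, at the end of the chain, bears the negative one. In the second partner, C2 and C9 are joined by a triple bond. C9 is the terminal carbon with its hydrogen, and C2 carries the methylene group that leads to the furan ring. The step drawn here, read from left to right, is a 1,3-dipolar cycloaddition of a diazo compound to an alkyne.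

Two bonds form, C6-C2 and N1-C9. C6-N7 drops to a single bond, and C2-C9 is drawn triple on the left and double on the right. The new five-membered ring runs C6, N7, N1, C9, C2 and back to C6, with N7 and N1 drawn doubly bonded, and C9 and C2 as well. C6 keeps its hydrogen and the chlorophenyl ring, and C2 keeps the methylene group. The furan ring and the chlorine stand outside the new ring, and no drawn bond to them changes.

The changing bonds can be followed by their lengths and by their bond orders: by bond order is meant the Wiberg bond order in the IAO basis, by charge the IAO charge. Along the path the bonds change in one stage. Where does the transition state lie? 33% of the stretch of the path in which the bonds change lies before the transition state.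

How far have C6-C2 and N1-C9 come at that saddle point, in bond order? The two forming bonds have made 28% of their change in bond order at the transition state, on average: by that measure (under 40% early, over 60% late) it is early; where it lies on the way, in per cent of the stretch, is another measure.

For the heights along the path, energies are given in electronic energy at B3LYP-D3(BJ)/def2-SVP in the gas phase and a barrier is counted from the complex of the two partners, unless something else is named. How high is the transition state? The climb comes to a barrier of 20.6 kcal/mol above the complex of the two partners, in electronic energy at B3LYP-D3(BJ)/def2-SVP in the gas phase. On the same geometry, a second calculation gives a barrier of 23.2 kcal/mol above the complex of the two partners, in electronic energy at ωB97M-V/def2-TZVP//B3LYP-D3(BJ)/def2-SVP in the gas phase.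

Look next at C6 and C2 and at N1 and C9, the atom pairs of the two new bonds. 50% of the way along the stretch of the path in which the bonds change, the electronic energy at B3LYP-D3(BJ)/def2-SVP in the gas phase lies 15.6 kcal/mol above the complex of the two partners; C6-C2 measures 2.07 Å (bond order 0.54), N1-C9 measures 2.07 Å (0.52).

The same two pairs close the account of the stretch. 100% of the way along that stretch, the energy lies at -35.3 kcal/mol; C6-C2 measures 1.55 Å (bond order 0.97), N1-C9 measures 1.53 Å (1.03). The point at 100% of that stretch is not the path's end: its energy stands 6.2 kcal/mol above the minimum at the product end of the path. The whole step comes out with a reaction energy of -41.5 kcal/mol between the minima at the two ends of the path, in electronic energy at B3LYP-D3(BJ)/def2-SVP in the gas phase.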